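On seeing the structures, the forecaster thought of an insertion: the alkene of one reactant would place itself into the single bond between two carbons of the other. The reactants are `[H]/N=[CH:3]\[CH:8]=O` and `C/[CH:2]=[CH:4]/C`, and the product is `[H]/N=[CH:3]\[CH:2](C)[CH:4](C)[CH:8]=O`. Read off these drawings, C4-C8 forms, C2-C3 forms and C8-C3 breaks, and the four reacting atoms make a ring of four at the saddle point. C2 and C4 each carry one methyl group; C3 is the imine carbon and C8 the aldehyde carbon.

The forecaster reasoned that a four-centre exchange among carbon atoms alone would have no easy orbital arrangement. It reasoned that the bond to be broken should be strengthened by the conjugation of the imine and aldehyde groups, and that the alkene would be only a weak nucleophile. The forecaster concluded that the barrier should lie above that of an ordinary cycloaddition. For the geometry, the forecaster argued that the two new contacts should differ only slightly, since both alkene carbons bear identical methyl groups. It reasoned that the aldehyde carbon would be the more electrophilic centre, so that the contact to it should be the shorter of the two. On the position of the transition state, the forecaster held that the gain from exchanging a pi bond for a sigma bond would be offset by the lost conjugation, so that the transition state should be central.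

The geometry of the saddle point comes next. The calculation gives lengths of 1.67 Å for C4-C8 and 2.24 Å for C2-C3 and 1.81 Å for C8-C3 at the transition state. On the two new contacts set side by side: C2-C3 at the transition state, 2.24 Å, is longer than C4-C8, 1.67 Å. The gap is wider than the slight difference that the forecaster expected. How far has each bond come in terms of bond order? A convention is needed for that question: by bond order is meant the Wiberg bond order in the IAO basis, by charge the IAO charge, at B3LYP-D3(BJ)/def2-SVP on the data set's geometries. The calculation gives C4-C8 with a bond order of 0.71 at the transition state and C2-C3 with a bond order of 0.24. The bond between the imine carbon and the aldehyde carbon is found as C8-C3 with a bond order of 0.58. The bond between the two alkene carbons appears as C4-C2 with a bond order of 1.15. Expressed as shares, C4-C8 stands at 72% of its change in bond order, and C2-C3 stands at 24% of its change in bond order. For the third bond, C8-C3 stands at 42% of its change in bond order. Over the whole set, on average the three forming and breaking bonds stand at 46% of their change in bond order. The charges on the aldehyde carbon and its new neighbour are given as C8 with a charge of 0.17 e and C4 with a charge of -0.13 e.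

With the geometry described, the energies can be taken up, and for them the level is B3LYP-D3/TZVP in the gas phase and the energies are given in electronic energy, unless something else is named; a barrier is counted from the separate reactants, each as the data set optimised it on its own. The energies are the RGD1 data set's own, at B3LYP-D3/TZVP; the set assigned the saddle point to this reaction with a trained classifier and reports no path followed from it at a DFT level; bond orders and charges are ours, at B3LYP-D3(BJ)/def2-SVP on the data set's geometries. For the forward direction the calculation gives a barrier of 51.0 kcal/mol in electronic energy at B3LYP-D3/TZVP in the gas phase (above the separate reactants, each as the data set optimised it on its own). The balance of the two sides is given as a reaction energy of -23.1 kcal/mol in electronic energy at B3LYP-D3/TZVP in the gas phase (between the molecules of the two sides, each as the data set optimised it on its own). For the way back the calculation gives a reverse barrier of 74.2 kcal/mol in electronic energy at B3LYP-D3/TZVP in the gas phase (above the product as the data set optimised it on its own).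

The verdicts can now be taken item by item. On the height of the saddle point: the blind forecast of 65.0 kcal/mol for the barrier in electronic energy at B3LYP-D3/TZVP in the gas phase (above the separate reactants, each as the data set optimised it on its own) came out 14.0 kcal/mol too high. On the contact at the aldehyde carbon: the blind forecast of 2.05 Å for C4-C8 at the transition state came out 0.38 Å too long. On the contact at the imine carbon: the forecast of 2.15 Å for C2-C3 came out 0.09 Å too short, which counts as a hit. On where the saddle point lies between the two sides: the blind forecast that the transition state would be central holds: the transition state is central.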